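The forecaster had the drawing of the reaction and the bonds that change in front of it, and that was all. It could see which carbons carry which groups, but it could see no energy, no length and no charge from the calculation. The reaction as drawn is `O=c1o[cH:7][cH:9][cH:5][cH:6]1.CS/[CH:8]=[CH:2]/C>>CS[C@@H:8]1[C@@H:7]2OC(=O)[C@@H:6]([CH:5]=[CH:9]2)[C@H:2]1C`.

As drawn, from left to right, this step is a Diels-Alder reaction of a 2-pyrone with an alkene.

Partner A is `O=c1[cH:6][cH:5][cH:9][cH:7]o1`, which bears C5, C6, C7 and C9, and partner B is `C/[CH:2]=[CH:8]/SC`, which bears C2 and C8.

Reading the drawing as a synthetic chemist would, C7 sits next to the ring oxygen and C6 sits next to the carbonyl carbon. C2 bears a methyl group and C8 bears the methylthio group, so each alkene carbon has one substituent. Two bonds form, C6-C2 and C7-C8, in the same step. C6-C5 and C9-C7 drop to single bonds, C2-C8 drops to a single bond, and C5-C9 rises to a double bond. The ring oxygen and the carbonyl carbon stay on as a bridge across the new ring.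

The forecaster reasoned that partner A was electron-poor and partner B electron-rich. It thought C7 was the strongly electrophilic end of the ring and C2 the nucleophilic end of the alkene. The forecaster judged that this pairing put the strongest donor site on the weaker acceptor site. The orbital interactions should then be roughly balanced, and the two forming bonds should differ only in moderation. Any difference was expected to favour C7-C8 as the more advanced bond, leaving C6-C2 the longer of the two. The forecaster reasoned that bonding at C7 would put negative charge on C6 beside the carbonyl and positive character on C2 beside the methyl group. The forecaster expected the two substituents to lengthen both bonds alike, and it expected both to stay in the usual range. On the energy side, the forecaster reasoned that the ring would have to give up part of its delocalization. The ester carbon would also be pulled out of plane, and the mismatched pairing of ends should add to the barrier as well. The forecaster pictured a transition state near the middle of the path, with both forming bonds past van der Waals contact and short of their final length.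

Now to the calculation, starting with the geometry. The optimised structure is a saddle point with a single imaginary frequency of 507i cm-1. Across the carbonyl end of the ring it has C6-C2 at 2.20 Å at the transition state. The forecast of 2.35 Å for C6-C2 turned out 0.15 Å too long, which counts as a hit. On the sulfur side the structure has C7-C8 at 2.17 Å. The forecast of 2.15 Å for C7-C8 turned out 0.02 Å too short, which counts as a hit. For comparison, the path closes on C6-C2 at 1.57 Å at the product end of the path and C7-C8 at 1.55 Å.

Lengths are one measure of progress, and bond orders are another. Bond orders are Wiberg bond orders in the IAO basis and charges are IAO charges, at B3LYP-D3(BJ)/def2-SVP. The two new bonds show a C6-C2 bond order of 0.40 at the transition state and a C7-C8 bond order of 0.41. Around the old ring the saddle point has a C5-C9 bond order of 1.50, a C6-C5 bond order of 1.32 and a C9-C7 bond order of 1.33. The old double bond of partner B comes in with a C2-C8 bond order of 1.39. On average the two forming bonds stand at 42% of their change in bond order, with a synchronicity of 1.00 at the transition state. Where on the path does that place the structure? The blind forecast that the transition state would be central holds: the saddle point is central. C7-C8 and C6-C2 are about equally far along at the transition state, and along the path the bonds change in one stage.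

Next come the energies. What follows is electronic energy at ωB97X-D/def2-TZVP on geometries from B3LYP-D3(BJ)/def2-SVP in the gas phase, with each barrier counted from the complex of the two partners, wherever nothing else is named. For the step as a whole the calculation returns a -18.0 kcal/mol reaction energy at ωB97X-D/def2-TZVP//B3LYP-D3(BJ)/def2-SVP in the gas phase, in electronic energy, between the minima at the two ends of the path.

Turning to the frontier orbitals, the two that face each other are the HOMO of partner B at -5.6 eV at B3LYP-D3(BJ)/def2-SVP and the LUMO of partner A at -1.9 eV at B3LYP-D3(BJ)/def2-SVP. The gap from the HOMO of partner B to the LUMO of partner A at B3LYP-D3(BJ)/def2-SVP, 3.7 eV, is smaller than the gap from the HOMO of partner A to the LUMO of partner B at B3LYP-D3(BJ)/def2-SVP, 7.2 eV. As for the flow of charge, partner B has given up 0.08 e of charge at the transition state, and partner A has taken up 0.08 e of charge at the transition state. Atom by atom, C6 carries -0.22 e on C6 at the reactant end of the path and -0.19 e on C6 at the transition state. C2 carries -0.17 e on C2 at the reactant end of the path and -0.11 e on C2 at the transition state.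

Reshaping the two partners for the saddle point has a price, and their contact at that geometry gives energy back. The 25.1 kcal/mol of electronic energy to distort partner A, the 16.4 kcal/mol of electronic energy to distort partner B and the electronic interaction energy of -23.6 kcal/mol between them add up to the barrier of 17.9 kcal/mol in electronic energy above the separated molecules at B3LYP-D3(BJ)/def2-SVP in the gas phase. The step itself then stands at a 32.9 kcal/mol barrier at ωB97X-D/def2-TZVP//B3LYP-D3(BJ)/def2-SVP in the gas phase, in electronic energy, above the complex of the two partners. The blind forecast of 24.0 kcal/mol for the barrier in electronic energy above the complex of the two partners at ωB97X-D/def2-TZVP//B3LYP-D3(BJ)/def2-SVP in the gas phase turned out 8.9 kcal/mol too low.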